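`C=C/[CH:1]=[C:5](c1ccc(C(F)(F)F)cc1)\[CH:7]=[CH:9]/[CH3:6]`

Notes to self on this chain. C1 carries a vinyl group and sits next to C5, and C5 carries the aryl ring with its trifluoromethyl group. On the other side of C5 come C7, C9 and then the methyl carbon C6, which holds H6. The step as drawn: `C=C/[CH:1]=[C:5](c1ccc(C(F)(F)F)cc1)\[CH:7]=[CH:9]/[CH3:6]>>C=C[CH2:1]/[C:5](c1ccc(C(F)(F)F)cc1)=[CH:7]\[CH:9]=[CH2:6]`. The step drawn here, read from left to right, is a [1,5]-sigmatropic hydrogen shift.

Reading the two sides: the H6-C1 bond forms and the H6-C6 bond breaks. C6-C9 rises to a double bond, C7-C5 rises to a double bond, C9-C7 drops to a single bond and C5-C1 drops to a single bond.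

The forecaster reasoned that H6 would have to bridge the ends of the chain in a compact loop, at a cost in conjugation and in eclipsing. It reasoned that the vinyl group, the aryl ring and its trifluoromethyl group would ease the partial radical character at the termini and trim the barrier a little, though it was probably mistaken to count the ring and its trifluoromethyl group, since the ring sits on C5, a nodal carbon of the pentadienyl unit, and only the vinyl group is on a terminus. The forecaster expected the cis arrangement in the reactant to raise the reactant and ease the approach of H6 to C1. The forecaster judged that the barrier would end a little below that of a bare pentadiene.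

For the reaction energy, the forecaster argued that the new saturated carbon C1 would cut the vinyl group off from conjugation. It expected a further cost from trading the internal C7-C9 double bond for a terminal C9-C6 double bond. It thought that relief in the cis arrangement and the retained conjugation of the aryl diene would pay back part of this, and it concluded that the step should be uphill.

Convention for these notes: energies are given in electronic energy at ωB97M-V/def2-TZVP//B3LYP-D3(BJ)/def2-SVP in the gas phase, unless something else is named, and a barrier is counted from the reactant at its lowest located minimum. The calculation finds a barrier of 40.7 kcal/mol in electronic energy above the reactant at its lowest located minimum at ωB97M-V/def2-TZVP//B3LYP-D3(BJ)/def2-SVP in the gas phase. The blind forecast of 34.0 kcal/mol for the barrier in electronic energy above the reactant at its lowest located minimum at ωB97M-V/def2-TZVP//B3LYP-D3(BJ)/def2-SVP in the gas phase came out 6.7 kcal/mol too low.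

Now the kind of energy. Zero-point energy is the vibrational energy a molecule retains in its lowest vibrational state. With that term included, the step has a barrier of 37.7 kcal/mol in electronic energy with zero-point energy above the reactant at its lowest located minimum at ωB97M-V/def2-TZVP//B3LYP-D3(BJ)/def2-SVP in the gas phase. Enthalpy comes next, with a barrier of 37.0 kcal/mol in enthalpy above the reactant at its lowest located minimum at ωB97M-V/def2-TZVP//B3LYP-D3(BJ)/def2-SVP in the gas phase. The free energy stands at a barrier of 38.6 kcal/mol in free energy (harmonic, 1 atm) above the reactant at its lowest located minimum at ωB97M-V/def2-TZVP//B3LYP-D3(BJ)/def2-SVP in the gas phase. Treating the low modes after Grimme gives a barrier of 38.5 kcal/mol in free energy (low modes after Grimme, 1 atm) above the reactant at its lowest located minimum at ωB97M-V/def2-TZVP//B3LYP-D3(BJ)/def2-SVP in the gas phase. The standard state is the last change: the harmonic treatment has a barrier of 38.6 kcal/mol in free energy (harmonic, 1 M) above the reactant at its lowest located minimum at ωB97M-V/def2-TZVP//B3LYP-D3(BJ)/def2-SVP in the gas phase, and the Grimme treatment has a barrier of 38.5 kcal/mol in free energy (low modes after Grimme, 1 M) above the reactant at its lowest located minimum at ωB97M-V/def2-TZVP//B3LYP-D3(BJ)/def2-SVP in the gas phase.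

What does the level do? Keeping the structures of the saddle point and of the minima on both sides as B3LYP-D3(BJ)/def2-SVP gave them, the barrier in electronic energy above the reactant at its lowest located minimum in the gas phase is 37.7 kcal/mol at B3LYP-D3(BJ)/def2-SVP, 39.2 kcal/mol at B3LYP-D3(BJ)/def2-TZVP, 39.2 kcal/mol at ωB97X-D/def2-SVP, 40.6 kcal/mol at ωB97X-D/def2-TZVP and 40.7 kcal/mol at ωB97M-V/def2-TZVP. Step by step against the geometry's own level, going from B3LYP-D3(BJ)/def2-SVP to B3LYP-D3(BJ)/def2-TZVP//B3LYP-D3(BJ)/def2-SVP, in electronic energy in the gas phase, raises the barrier, counted from the reactant at its lowest located minimum, by 1.4 kcal/mol. Going from B3LYP-D3(BJ)/def2-SVP to ωB97X-D/def2-SVP//B3LYP-D3(BJ)/def2-SVP, in electronic energy in the gas phase, raises the barrier, counted from the reactant at its lowest located minimum, by 1.5 kcal/mol. Going from B3LYP-D3(BJ)/def2-SVP to ωB97X-D/def2-TZVP//B3LYP-D3(BJ)/def2-SVP, in electronic energy in the gas phase, raises the barrier, counted from the reactant at its lowest located minimum, by 2.9 kcal/mol.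

Where does the step lead? It ends with a reaction energy in electronic energy between the minima at the two ends of the path at ωB97M-V/def2-TZVP//B3LYP-D3(BJ)/def2-SVP in the gas phase that comes to 1.6 kcal/mol. The same path also has a reaction energy in electronic energy between the minima at the two ends of the path at B3LYP-D3(BJ)/def2-SVP in the gas phase that comes to 3.0 kcal/mol. The two sides also show a reaction energy in electronic energy between the separate, relaxed molecules of the two sides at ωB97M-V/def2-TZVP//B3LYP-D3(BJ)/def2-SVP in the gas phase that comes to 3.7 kcal/mol. The blind forecast of 5.0 kcal/mol for the reaction energy in electronic energy between the separate, relaxed molecules of the two sides at ωB97M-V/def2-TZVP//B3LYP-D3(BJ)/def2-SVP in the gas phase came out 1.3 kcal/mol too high, which counts as a hit.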